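A: Which bonds change when these two molecules react, and what sits at the reacting atoms?

B: Read the groups on the reacting atoms straight off the drawing: `CC(=O)[N-:7][N+:5](C)=[CH2:8].CN(C)[CH:2]=[CH2:6]>>CC(=O)[N:7]1[N:5](C)[CH2:8][C@H:2](N(C)C)[CH2:6]1`. As drawn, from left to right, this step is a 1,3-dipolar cycloaddition of an azomethine imine to an alkene. In the azomethine imine, N7 carries a formal negative charge and an acetyl group, attached through its carbonyl carbon. Its neighbour N5 carries a formal positive charge and a methyl group, and a double bond joins N5 to C8, a methylene end with two hydrogens. In the alkene, a double bond joins C2 to C6. C2 bears the dimethylamino group and one hydrogen, and C6 is a methylene end with two hydrogens. Two bonds form: the new bond C8-C2 links carbon to carbon, and the new bond N7-C6 links nitrogen to carbon. C8-N5 drops to a single bond, and C2-C6 drops to a single bond. The product is a five-membered ring of N7, N5, C8, C2 and C6, with C2 as a stereocentre and both ring nitrogens formally neutral. Nothing was optimised in a solvent model: the gas-phase geometries are kept, and the energy in such a model is computed on them as they are; barriers are told in electronic energy, at B3LYP-D3(BJ)/def2-SVP; as its zero a barrier has the separated molecules. The barrier of this step is 16.8 kcal/mol in a conductor-like polarizable continuum model of acetonitrile, 16.5 kcal/mol in the SMD (solvation model based on density) continuum model of acetonitrile; that makes a shift of -0.3 kcal/mol. Among the steps counted for the class, 247 in all, the shifts centre on a median of -0.7 kcal/mol, with eight of ten inside -1.2 kcal/mol to -0.4 kcal/mol; this step, itself counted, lies above that span. If a further step of this class is in question, to get the barrier in the SMD model of acetonitrile, take 0.7 kcal/mol off the one in the conductor-like model of acetonitrile, the margin being 0.5 kcal/mol, the span's greatest distance from the median; the margin is on the shift alone, not on how true either model is; the margin of this class is larger than half of its median shift (0.5 kcal/mol against 0.7 kcal/mol): in eight of ten counted steps the barrier shifts the same way, by -1.2 kcal/mol at one end and -0.4 kcal/mol at the other. Carried out on this step, the rule gives 16.8 kcal/mol less 0.7 kcal/mol, that is 16.1 kcal/mol, beside 16.5 kcal/mol computed in the SMD model of acetonitrile, so that 0.4 kcal/mol lies between the two, inside the margin; the barrier in the conductor-like model of acetonitrile, left as it is, lies 0.3 kcal/mol from the value computed in the SMD model of acetonitrile: nearer than the rule's estimate; the margin goes by the span's longer side, so a step past the end that lies nearer the median may still be inside it.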